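The reaction as drawn is `FC(F)(F)[C:5]#[N+:3][O-:7].CO[C@@H](C)[CH:1]=[O:4]>>CO[C@@H](C)[C@H:1]1[O:7][N:3]=[C:5](C(F)(F)F)[O:4]1`. On the left, C5 carries the trifluoromethyl group and is triply bonded to N3, which bears the formal positive charge, while O7, bonded to N3, bears the formal negative charge. Also on the left, C1 is the carbon of an aldehyde group: it carries one hydrogen, is doubly bonded to O4, and stands next to a stereocentre that bears a methoxy group and a methyl group. As drawn, from left to right, this step is a 1,3-dipolar cycloaddition of a nitrile oxide to a carbonyl group. Two bonds form, C5-O4 and O7-C1. O4-C1 drops to a single bond, and C5-N3 is drawn triple on the left and double on the right. In the product, C1, O7, N3, C5 and O4 make up a five-membered ring, and the trifluoromethyl group stays on C5. At the transition state the reacting atoms form a ring of five atoms.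

How high is the barrier to this ring closure, from which starting point is it counted, and how far does the number move when the geometries stay and the method changes? Barriers are counted from the separated molecules; unless something else is named they are given in electronic energy, in the gas phase, at ωB97M-V/def2-TZVP//B3LYP-D3(BJ)/def2-SVP. From that starting point, the calculation gives a 13.2 kcal/mol barrier in electronic energy above the separated molecules at ωB97M-V/def2-TZVP//B3LYP-D3(BJ)/def2-SVP in the gas phase.

The two partners also form a complex, and this minimum at the reactant end of the path is a second starting point. Counting from there, the same saddle point stands at an 18.6 kcal/mol barrier in electronic energy above the complex of the two partners at ωB97M-V/def2-TZVP//B3LYP-D3(BJ)/def2-SVP in the gas phase. How far apart do the two zeros lie for the method of the geometries? Counted from the complex of the two partners the barrier in electronic energy at B3LYP-D3(BJ)/def2-SVP in the gas phase is 7.6 kcal/mol higher than counted from the separated molecules. Keep basis-set superposition in mind: with a double-zeta basis, partners that sit close use each other's basis functions, so the complex and the saddle point both come out a few kcal/mol too low relative to the separated molecules.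

The next question concerns the method itself, with every structure left as it is. With the saddle point and the minima on both sides kept as optimised at B3LYP-D3(BJ)/def2-SVP, the barrier in electronic energy above the separated molecules in the gas phase comes to 11.2 kcal/mol at B3LYP-D3(BJ)/def2-SVP, 14.5 kcal/mol at B3LYP/6-31G(d), 8.9 kcal/mol at B3LYP-D3(BJ)/6-31G(d) and 13.2 kcal/mol at ωB97M-V/def2-TZVP. How large is each shift against the method of the geometries? Set against B3LYP-D3(BJ)/def2-SVP, B3LYP/6-31G(d)//B3LYP-D3(BJ)/def2-SVP raises the barrier, counted from the separated molecules, by 3.3 kcal/mol, both in electronic energy in the gas phase. Next, set against B3LYP-D3(BJ)/def2-SVP, B3LYP-D3(BJ)/6-31G(d)//B3LYP-D3(BJ)/def2-SVP lowers the barrier, counted from the separated molecules, by 2.3 kcal/mol, both in electronic energy in the gas phase.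

The step ends with a reaction energy in electronic energy between the minima at the two ends of the path at ωB97M-V/def2-TZVP//B3LYP-D3(BJ)/def2-SVP in the gas phase that comes to -38.8 kcal/mol. It also carries a reaction energy in electronic energy between the minima at the two ends of the path at B3LYP-D3(BJ)/def2-SVP in the gas phase that comes to -29.0 kcal/mol.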